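Let us start with what the forecaster has on the board and what it lacks. It has the two drawn molecules, the list of bonds that change, and the question; it has no energy, no geometry and no orbital from any calculation. To fix names, partner A is `N#CC[N:9]=[N+:4]=[N-:1]`, which bears N1, N4 and N9, and partner B is `[CH2:7]=[CH:6]NC(C)=O`, which bears C6 and C7. The drawn product is `CC(=O)N[C@@H]1CN(CC#N)N=N1`, a ring of five atoms, and the labelled scheme is `N#CC[N:9]=[N+:4]=[N-:1].CC(=O)N[CH:6]=[CH2:7]>>CC(=O)N[C@H:6]1[N:1]=[N:4][N:9](CC#N)[CH2:7]1`. Reading the labels, N9 carries the cyanomethyl group, N1 is the outer end of the azide, C7 is the methylene end of the alkene, and C6 carries the amide nitrogen. N9-C7 forms and N1-C6 forms, and C7-C6 and N4-N9 each drop to a single bond.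

Now the reasoning from the structures alone. The forecaster reasoned that the amide nitrogen on C6 would push electron density toward C7, and that the cyanomethyl group would make the azide the accepting partner. It thought that this pairing should ease the climb. The forecaster judged the push of an acylated nitrogen to be muted, and it judged the orientation asked about to be the poorer donor-acceptor match. From these it expected a barrier in the middle range for this class. On geometry, the forecaster expected C7 to engage N9 more strongly, so that N9-C7 should be the tighter contact and N1-C6 should stay the more open one. As to position, the forecaster argued that the reaction should release much energy because two pi bonds would become two sigma bonds, so that the saddle point would not be late. It pictured the ring as already recognizable there, and its guess for the position was central.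

We turn to the calculation, geometry before energy. At the saddle point the reacting atoms form a ring of five atoms, and the optimised structure shows N9-C7 measuring 2.07 Å at the transition state. For this contact, the forecast of 2.14 Å for N9-C7 is 0.07 Å longer than the calculated value and counts as a hit. Across the ring we find N1-C6 measuring 2.21 Å. The forecast of 2.32 Å for N1-C6 is 0.11 Å longer than the calculated value and counts as a hit. For reference, the finished ring has N9-C7 measuring 1.47 Å at the product end of the path and N1-C6 measuring 1.50 Å.

Next we ask what the two partners bring in orbital terms. At the frontier, the gap from the HOMO of partner A to the LUMO of partner B at B3LYP-D3(BJ)/def2-SVP, 7.6 eV, is larger than the gap from the HOMO of partner B to the LUMO of partner A at B3LYP-D3(BJ)/def2-SVP, 4.7 eV. On the flow of charge, by bond order is meant the Wiberg bond order in the IAO basis, by charge the IAO charge, at B3LYP-D3(BJ)/def2-SVP. With that settled, partner B has given up 0.07 e of charge at the transition state.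

Then the cost of bending the partners into shape, which needs a convention: energies are given in enthalpy at M06-2X/def2-TZVP//B3LYP-D3(BJ)/def2-SVP in the gas phase, unless something else is named, and a barrier is counted from the separated molecules. Splitting the climb into its parts, the 22.7 kcal/mol of electronic energy to distort partner A, the 10.8 kcal/mol of electronic energy to distort partner B and the electronic interaction energy of -20.7 kcal/mol between them add up to the barrier of 12.8 kcal/mol in electronic energy above the separated molecules at B3LYP-D3(BJ)/def2-SVP in the gas phase. At the level that the question names, the calculation arrives at a 21.9 kcal/mol barrier in enthalpy above the separated molecules at M06-2X/def2-TZVP//B3LYP-D3(BJ)/def2-SVP in the gas phase. Set against that number, the blind forecast of 21.0 kcal/mol for the barrier in enthalpy above the separated molecules at M06-2X/def2-TZVP//B3LYP-D3(BJ)/def2-SVP in the gas phase lies 0.9 kcal/mol under the calculated value and counts as a hit. Beyond the saddle point the ring closes with a reaction energy of -25.0 kcal/mol in enthalpy between the separate, relaxed molecules of the two sides at M06-2X/def2-TZVP//B3LYP-D3(BJ)/def2-SVP in the gas phase.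

What remains is how far the bonds have come at the top. In bond order, N9-C7 has made 39% of its change in bond order at the transition state, and N1-C6 has made 34% of its change in bond order. Over both, the two forming bonds have made 37% of their change in bond order on average. As for where that places the top of the path, the blind forecast that the transition state would be central does not hold: the saddle point is early.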